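`N#CC[N:6]=[N+:8]=[N-:7].N#C[C:1](C#N)=[CH2:2]`

Two cyano groups on C1 and a cyanomethyl group on N6: that is what you can read at the reacting atoms of `N#CC[N:6]=[N+:8]=[N-:7].N#C[C:1](C#N)=[CH2:2]>>N#CC[N:6]1[N:8]=[N:7][CH2:2][C:1]1(C#N)C#N`. As drawn, from left to right, this step is a 1,3-dipolar cycloaddition of an azide to an alkene. What are the molecules? On the left you have the azide `N#CC[N:6]=[N+:8]=[N-:7]`, a chain of three nitrogens, N6, N8 and N7, with the formal plus charge on the central N8 and the formal minus charge on the terminal N7. Beside it stands the alkene `[CH2:2]=[C:1](C#N)C#N`: its double bond joins C1, which carries both cyano groups, to C2, a methylene end with two hydrogens. And on the right? You have a single molecule, `N#CC[N:6]1[N:8]=[N:7][CH2:2][C:1]1(C#N)C#N`, with a five-membered ring of N6, N8, N7, C2 and C1 and no formal charges; the double bond of that ring lies between N8 and N7. Which bonds are new? Two bonds form: N6-C1, between the nitrogen with the cyanomethyl group and the carbon with both cyano groups, and N7-C2, between the terminal nitrogen and the methylene end. Which are gone? As drawn, no bond is lost outright: C1-C2 drops to a single bond, and N6-N8 drops to a single bond. Electronic energies in the gas phase are used throughout; by reaction energy is meant the difference between the separate, relaxed molecules of the two sides; only the level of the energy changes: the geometries are those of B3LYP-D3(BJ)/def2-SVP. This step's reaction energy is -17.6 kcal/mol at B3LYP-D3(BJ)/def2-SVP and -20.9 kcal/mol at ωB97M-V/def2-TZVP; the shift is -3.3 kcal/mol. In this class, with 636 steps counted, the shift has its median at -2.8 kcal/mol; -3.9 kcal/mol to -1.6 kcal/mol holds eight of ten; this step is among those counted and lies inside that span. For a further step of this class, the reaction energy at ωB97M-V/def2-TZVP is estimated as the one at B3LYP-D3(BJ)/def2-SVP less 2.8 kcal/mol; the margin is 1.2 kcal/mol, as far as that span reaches from the median; the margin tells how well the one level can stand in for the other in this class, not how accurate either is. This step by the rule: -17.6 kcal/mol less 2.8 kcal/mol comes to -20.4 kcal/mol; the value computed at ωB97M-V/def2-TZVP is -20.9 kcal/mol; 0.5 kcal/mol apart, inside the margin.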